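`O=[S:8]1(=O)[CH2:3][C:4](C(F)(F)F)=[CH:2][C@H:7]1c1ccccc1`

This case concerns a substituted five-membered ring, and much of it can be read from the structures before any energy enters. The ring holds S8 and four carbon atoms: C3, C4, C2 and C7. S8 carries two oxygen atoms and is bonded to both C3 and C7. C3 is a methylene carbon, with the trifluoromethyl group on its neighbour C4. C7 bears a phenyl group and a single hydrogen and is the one stereocentre of the ring. C4 and C2 share the ring's double bond, and C2 stands next to C7. The two carbon atoms bonded to S8 therefore differ in their surroundings: the phenyl group sits directly on C7, whereas the trifluoromethyl group sits one atom removed from C3.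

The reaction as drawn is `O=[S:8]1(=O)[CH2:3][C:4](C(F)(F)F)=[CH:2][C@H:7]1c1ccccc1>>O=[S:8]=O.FC(F)(F)[C:4](=[CH2:3])/[CH:2]=[CH:7]/c1ccccc1`. The step drawn here, read from left to right, is a cheletropic loss of sulfur dioxide from a 3-sulfolene to a diene.

Two bonds break, C3-S8 and C7-S8, and S8 departs with both of its oxygen atoms. C3-C4 rises to a double bond, C2-C7 rises to a double bond, and C4-C2 drops to a single bond. This leaves a chain of four carbon atoms, C3, C4, C2 and C7, with the phenyl group at the C7 end and the trifluoromethyl group on C4. What the drawing leaves open is the energy of this change and the location of its transition state along the path; these are taken up in turn below.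

Throughout, the bond orders are of Wiberg's kind, in the IAO basis. Energies are given in electronic energy at B3LYP-D3(BJ)/def2-SVP in the gas phase, unless something else is named, and a barrier is counted from the minimum at the reactant end of the path.

Look to S8 and its bonds to C3 and C7: at 1% of the stretch of the path in which the bonds change the electronic energy at B3LYP-D3(BJ)/def2-SVP in the gas phase is 5.2 kcal/mol above the minimum at the reactant end of the path, with C3-S8 at 1.86 Å (bond order 0.71), C7-S8 at 1.94 Å (0.64).

Where does the transition state lie? The transition state lies at 56% of the stretch of the path in which the bonds change, and judged by how far the bond changes have come, the transition state is central.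

How high does it stand? The calculation gives a barrier in electronic energy above the minimum at the reactant end of the path at B3LYP-D3(BJ)/def2-SVP in the gas phase that comes to 16.3 kcal/mol. Beside it stands a barrier in electronic energy above the minimum at the reactant end of the path at ωB97M-V/def2-TZVP//B3LYP-D3(BJ)/def2-SVP in the gas phase that comes to 30.4 kcal/mol. The path has a single stage.

Past the transition state, what remains of C3-S8 and C7-S8? At 98% of the stretch of the path in which the bonds change the electronic energy at B3LYP-D3(BJ)/def2-SVP in the gas phase is 6.8 kcal/mol above the minimum at the reactant end of the path, with C3-S8 at 2.84 Å (bond order 0.06), C7-S8 at 2.89 Å (0.04). At 98% of that stretch the path is not yet at its end: the energy there lies 9.7 kcal/mol above the minimum at the product end of the path. The step has a reaction energy in electronic energy between the minima at the two ends of the path at B3LYP-D3(BJ)/def2-SVP in the gas phase that comes to -2.9 kcal/mol. This step's reaction energy is better taken from ωB97M-V/def2-TZVP, which on the same geometries gives +9.8 kcal/mol. In electronic energy the step is therefore uphill, not downhill.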